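When `[N-]=[N+]=NS(=O)(=O)c1ccccc1` adds across the double bond of `C=CCC#N`, what are the two possible orientations, how far have the new bonds come at each transition state, how high is each barrier, and what sets the two transition states apart?

The bonds change in a ring of five atoms: three nitrogens from the azide and two carbons from the double bond. In `O=S(=O)(c1ccccc1)[N:6]=[N+:3]=[N-:7]` the three nitrogens form a chain. N6 carries the benzenesulfonyl group, N3 is the middle atom of the chain and N7 is the free terminal atom. In `N#CC[CH:9]=[CH2:8]` C8 is the methylene end of the double bond and C9 is the carbon that carries the cyanomethyl group. The chain has two ends and the double bond has two ends, so two pairings exist, and each one closes a ring.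

On the substituted carbon at terminal nitrogen path the reaction is `O=S(=O)(c1ccccc1)[N:6]=[N+:3]=[N-:7].N#CC[CH:9]=[CH2:8]>>N#CC[C@@H:9]1[N:7]=[N:3][N:6](S(=O)(=O)c2ccccc2)[CH2:8]1`. N6-C8 and N7-C9 form, C8-C9 drops to a single bond, and N6-N3 drops to a single bond. In the product `N#CC[C@H:9]1[CH2:8][N:6](S(=O)(=O)c2ccccc2)[N:3]=[N:7]1` the sulfonyl-bearing N6 is bonded to the methylene carbon C8, and N7 is bonded to C9, the ring carbon with the cyanomethyl group.

On the substituted carbon at substituted nitrogen path the reaction is `O=S(=O)(c1ccccc1)[N:6]=[N+:3]=[N-:7].N#CC[CH:9]=[CH2:8]>>N#CC[C@H:9]1[N:6](S(=O)(=O)c2ccccc2)[N:3]=[N:7][CH2:8]1`. Here N6-C9 and N7-C8 form, C9-C8 drops to a single bond, and N6-N3 drops to a single bond. In the product `N#CC[C@@H:9]1[CH2:8][N:7]=[N:3][N:6]1S(=O)(=O)c1ccccc1` the sulfonyl-bearing N6 is bonded to C9, and N7 is bonded to the methylene carbon C8.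

Three things are open. How far has each new bond come at its transition state? How high does each barrier stand, and does the calculation separate the two paths? And in what do the two transition states differ?

By bond order is meant the Wiberg bond order in the IAO basis, by charge the IAO charge, at B3LYP-D3(BJ)/def2-SVP. Start with the pair N6-C8 and N7-C9. N6-C8 has covered 34% of the way to its product bond order at the transition state of the substituted carbon at terminal nitrogen path, and N7-C9 has covered 35% of the way to its product bond order. Now the pair N6-C9 and N7-C8. N6-C9 has covered 31% of the way to its product bond order at the transition state of the substituted carbon at substituted nitrogen path, and N7-C8 has covered 40% of the way to its product bond order. Where does each saddle point stand on its path? The transition state is early in both paths.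

Next comes the energy of these two saddle points. The level is ωB97M-V/def2-TZVP//B3LYP-D3(BJ)/def2-SVP in the gas phase and the energies are given in electronic energy, unless something else is named; a barrier is counted from the separated molecules. Set side by side, the barrier in electronic energy above the separated molecules at ωB97M-V/def2-TZVP//B3LYP-D3(BJ)/def2-SVP in the gas phase on the substituted carbon at terminal nitrogen path, 18.3 kcal/mol, and that on the substituted carbon at substituted nitrogen path, 17.6 kcal/mol, are about the same. As for the gap, the barrier in electronic energy above the separated molecules at ωB97M-V/def2-TZVP//B3LYP-D3(BJ)/def2-SVP in the gas phase of the substituted carbon at substituted nitrogen path and that of the substituted carbon at terminal nitrogen path lie 0.7 kcal/mol apart, which counts as about the same. On a verdict between the two, the substituted carbon at substituted nitrogen path and the substituted carbon at terminal nitrogen path lie too close to name a winner. How do the two ring products stand against the starting molecules? The reaction energy in electronic energy between the separate, relaxed molecules of the two sides at ωB97M-V/def2-TZVP//B3LYP-D3(BJ)/def2-SVP in the gas phase on the substituted carbon at terminal nitrogen path, -31.3 kcal/mol, and that on the substituted carbon at substituted nitrogen path, -30.4 kcal/mol, are about the same.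

What sets the two transition states apart? The two ends of the azide chain meet different carbons on the two paths, and the charge on each atom can be read side by side. At N6, the atom with the sulfonyl group, the charge on N6 at the transition state of the substituted carbon at substituted nitrogen path, -0.47 e, is more negative than that at the transition state of the substituted carbon at terminal nitrogen path, -0.43 e. At the terminal atom N7, the charge on N7 at the transition state of the substituted carbon at substituted nitrogen path, -0.12 e, is more positive than that at the transition state of the substituted carbon at terminal nitrogen path, -0.15 e. Turning to the two carbons, the substituted carbon at terminal nitrogen path shows -0.23 e on C8 at the transition state of the substituted carbon at terminal nitrogen path and -0.14 e on C9. The substituted carbon at substituted nitrogen path shows -0.06 e on C9 at the transition state of the substituted carbon at substituted nitrogen path and -0.29 e on C8.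

The last question is how the two barriers read at the level used for the geometries. There the barrier in electronic energy above the separated molecules at B3LYP-D3(BJ)/def2-SVP in the gas phase on the substituted carbon at terminal nitrogen path, 11.3 kcal/mol, is higher than that on the substituted carbon at substituted nitrogen path, 9.7 kcal/mol.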